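Which bonds have to be made and which broken, and between which named atoms, in `[BH3-:1][NH3+:4].Fc1c(F)c(F)c([C:3](C2CC2)=[O:8])c(F)c1F>>[BH2:1][NH2:4].Fc1c(F)c(F)c([C@H:3](C2CC2)[OH:8])c(F)c1F`? The step drawn here, read from left to right, is a transfer of two hydrogens from an amine borane to a carbonyl group.

Take the left side molecule by molecule. `[BH3-:1][NH3+:4]` is the amine borane. B1 carries H1 and two further hydrogens, and N4 carries H4 and two further hydrogens. B1 and N4 are joined to each other, with a formal negative charge on B1 and a formal positive charge on N4.

`[O:8]=[C:3](c1c(F)c(F)c(F)c(F)c1F)C1CC1` is a ketone: C3 is the carbonyl carbon, doubly bonded to O8. What else sits on C3? A cyclopropyl group and a pentafluorophenyl group. The cyclopropyl group is a ring of three carbons. The pentafluorophenyl group is a ring of six carbons: five carry a fluorine, and the sixth is joined to the carbonyl carbon. You therefore find a fluorine on each of the two ring carbons flanking the carbon attached to C3.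

Now count the changes. Two bonds form: H4-O8 and H1-C3. Two bonds break: H4-N4 and B1-H1. And the carbonyl group? C3-O8 drops to a single bond. So H1 passes from B1 to C3, and H4 passes from N4 to O8.

What do you have on the right? `[OH:8][C@H:3](c1c(F)c(F)c(F)c(F)c1F)C1CC1` is the alcohol. C3 carries the former H1, O8 carries the former H4, and the cyclopropyl and pentafluorophenyl groups stay on C3. That gives C3 four different groups, and the structure is drawn with one configuration at that carbon. `[BH2:1][NH2:4]` is what remains of the amine borane: B1 with two hydrogens, N4 with two hydrogens, the two atoms joined to each other, and no formal charges as drawn.

So you have four reacting atoms in two molecules: B1 and N4 on one side, C3 and O8 on the other. All of these changes belong to one step, with one saddle point between its two ends. A path runs from that saddle point down to both ends. How far have the four bonds come when the step stands at its saddle point, and where does that place it among its like?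

How far a bond has come means the share that it has made of its change in Wiberg bond order between the path's two ends; energies are electronic, at B3LYP-D3(BJ)/def2-SVP, in the gas phase, counted from the complex of the two partners. 15.6 kcal/mol is the barrier, -10.3 kcal/mol the reaction energy. At the saddle point H4-O8 measures 1.36 Å (bond order 0.29), H1-C3 measures 1.40 Å (bond order 0.41), H4-N4 measures 1.15 Å (bond order 0.60) and B1-H1 measures 1.36 Å (bond order 0.52). The 97 steps of its class, computed alike, have a median of 38% for how far the four forming and breaking bonds have come at the saddle point, and eight of ten lie between 35% and 41%; here it is 38% on the mean: this step lies inside that span. Up to a reaction energy of -15.3 kcal/mol, their median, these steps make up the more downhill half, with saddle points at a median of 38%; the other half at 39%: within a point of each other: in this class the two halves do not part; this step is of the less downhill half. Its class beside two others computed alike, in the order of their median reaction energies; each gives that median and the median of how far the bonds have come at the saddle points: a 1,3-dipolar cycloaddition of a nitrile ylide to an alkene, 166 steps: -61.9 kcal/mol, 23%; this step's class, 97 steps: -15.3 kcal/mol, 38%; a 1,5-shift of an acyl group between the two oxygens of an enol ester of a 1,3-dicarbonyl compound, 73 steps: +0.3 kcal/mol, 50%. Eight of ten or more of the steps of this step's class keep within 3 points of its median; allow for as much on a next step of the class. At the more reliable ωB97M-V/def2-TZVP the median reaction energy for the 1,3-dipolar cycloaddition of a nitrile ylide to an alkene would be about -70 kcal/mol in place of -61.9 kcal/mol.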